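`CC(C)/[CH:7]=[S+:8]/[O-:3].FC(F)(F)C(F)(F)[CH:9]=[CH2:5]>>CC(C)[C@H:7]1[S:8][O:3][CH2:5][C@@H:9]1C(F)(F)C(F)(F)F`

`CC(C)/[CH:7]=[S+:8]/[O-:3].C[CH:9]=[CH2:5]>>CC(C)[C@H:7]1[S:8][O:3][CH2:5][C@@H:9]1C`

The two reactions shown share their class: either one, taken from left to right as drawn, is a 1,3-dipolar cycloaddition of a sulfine (a thiocarbonyl oxide) to an alkene.

One swap separates the two: the pentafluoroethyl member has a pentafluoroethyl group on C9 of the alkene, the methyl member a methyl group there. The rest of this drawing goes for both members. Left-hand side: two separate molecules. One is the sulfine, with an isopropyl group on C7, C7 doubly bonded to S8, and O3 singly bonded to S8; S8 has a formal plus charge and O3 a formal minus charge. The other is the alkene, C9 doubly bonded to the terminal methylene carbon C5. Right-hand side: one neutral molecule, a saturated five-membered ring of C7, S8, O3, C5 and C9, with C9 bonded back to C7. That makes one sulfur, one oxygen and three carbons in the ring. New bonds: C7-C9 forms and O3-C5 forms. Two double bonds are gone: C7-S8 drops to a single bond, and C9-C5 drops to a single bond. The formal charges on S8 and O3 are gone as well. C7 and C9 are drawn as stereocentres on the right. The changed group is attached directly to C9 on both sides of the arrow. C9 is an atom in both C7-C9 and C9-C5, so the group sits on an atom whose bonds change. In the ring, that carbon lies between C7 and C5. In the pentafluoroethyl member the attached atom is the carbon with two fluorines, and the trifluoromethyl end lies one carbon out from C9.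

The structures of reactants and products were optimised once, in the gas phase, and both media use them; which member has the lower, that is the more negative, reaction energy is said only for differences above 1.0 kcal/mol; one definition serves both members: right-hand side less left-hand side, taken between the separate, relaxed molecules of the two sides; only the medium changes; the reaction energies stay electronic and at B3LYP-D3(BJ)/def2-SVP.

The pentafluoroethyl member has a reaction energy of -47.6 kcal/mol in the gas phase, the methyl member one of -43.9 kcal/mol; the two differ by 3.7 kcal/mol, with the pentafluoroethyl member the lower.

The pentafluoroethyl member's reaction energy in a conductor-like polarizable continuum model of toluene amounts to -45.6 kcal/mol, the methyl member's to -42.3 kcal/mol; the pentafluoroethyl member's reaction energy is the lower of the two, by 3.3 kcal/mol.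

The difference, the methyl member's reaction energy less the pentafluoroethyl member's, is what a formal exchange would cost or give: the methyl member's reaction forwards together with the pentafluoroethyl member's backwards.

As the medium changes, the pentafluoroethyl member's reaction energy shifts by +2.0 kcal/mol, the methyl member's by +1.6 kcal/mol; the difference between the two changes by 0.4 kcal/mol, from +3.7 kcal/mol to +3.3 kcal/mol.

For this class the count runs over 480 pairs, which draw on 376 reactions: the median shift of a reaction energy is 1.8 kcal/mol in size, the median change of a difference 0.3 kcal/mol; eight in ten differences change by 0.5 kcal/mol or less; of 374 pairs with a lower member in the gas phase, that member is still the lower in the conductor-like model of toluene in 364, the other one in none, and the call is too close in 10; this pair was itself counted.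

On a further pair from this class, take the difference in the conductor-like model of toluene to be its value in the gas phase: within 0.5 kcal/mol of that value eight times out of ten; in 364 of the 374 ranked pairs the lower member stays the same; for a single reaction energy the median shift is 1.8 kcal/mol, two times the difference's 0.3 kcal/mol or more; the accuracy of the continuum model is not what these counts test.

In this pair the difference changes by 0.4 kcal/mol, within the rule's 0.5 kcal/mol; the pentafluoroethyl member stays the lower member, in the gas phase and in the conductor-like model of toluene.

How often such an estimate holds was counted on some computed cases of the class; for further cases it may hold less often.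

A basis as small as def2-SVP describes oxidised sulfur poorly. B3LYP-D3(BJ)/def2-SVP puts the gas-phase reaction energies too low: on the same geometries ωB97M-V/def2-TZVP gives -37.2 kcal/mol for the pentafluoroethyl member and -35.3 kcal/mol for the methyl member.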